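`C/[CH:9]=[N+:4](/C)[O-:3].C/[CH:5]=[CH:2]/C`

Look at the ring of five atoms in which the bonds change: C9, N4, O3, C2 and C5, and read the reaction that builds it: `C/[CH:9]=[N+:4](/C)[O-:3].C/[CH:5]=[CH:2]/C>>C[C@H:9]1[N:4](C)[O:3][C@@H:2](C)[C@@H:5]1C`. As drawn, from left to right, this step is a 1,3-dipolar cycloaddition of a nitrone to an alkene.

What can you read off the drawing? On the left, C9 is double-bonded to N4, which carries a positive charge, a methyl group and O3, and O3 carries the negative charge. The other molecule has a double bond between C5 and C2, with a methyl group on each of these carbons. Two bonds form, C9-C5 and O3-C2. C9-N4 drops to a single bond, and so does C5-C2. The product is a neutral ring of three carbons, one nitrogen and one oxygen.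

So how high is the barrier? And how many correct numbers can one saddle point carry? We need a convention. The setting, unless another is named: electronic energy, ωB97M-V/def2-TZVP//B3LYP-D3(BJ)/def2-SVP, the gas phase, with a barrier measured from the separated molecules. Within it, the calculation finds a 17.3 kcal/mol barrier at ωB97M-V/def2-TZVP//B3LYP-D3(BJ)/def2-SVP in the gas phase, in electronic energy, above the separated molecules.

Now walk through the kinds of energy. Zero-point energy comes next, and the saddle point stands at a 19.1 kcal/mol barrier at ωB97M-V/def2-TZVP//B3LYP-D3(BJ)/def2-SVP in the gas phase, in electronic energy with zero-point energy, above the separated molecules. Enthalpy brings an 18.2 kcal/mol barrier at ωB97M-V/def2-TZVP//B3LYP-D3(BJ)/def2-SVP in the gas phase, in enthalpy, above the separated molecules.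

What is the free energy of activation? It is the difference between the saddle point and the starting point at a given temperature and standard state, and it is the quantity that enters the rate constant.

The harmonic treatment of the vibrations yields a 32.0 kcal/mol barrier at ωB97M-V/def2-TZVP//B3LYP-D3(BJ)/def2-SVP in the gas phase, in free energy (harmonic, 1 atm), above the separated molecules. Treat the low modes after Grimme, and you have a 32.1 kcal/mol barrier at ωB97M-V/def2-TZVP//B3LYP-D3(BJ)/def2-SVP in the gas phase, in free energy (low modes after Grimme, 1 atm), above the separated molecules. Change the standard state as well, and you arrive at a 30.2 kcal/mol barrier at ωB97M-V/def2-TZVP//B3LYP-D3(BJ)/def2-SVP in the gas phase, in free energy (low modes after Grimme, 1 M), above the separated molecules. Its harmonic counterpart is a 30.1 kcal/mol barrier at ωB97M-V/def2-TZVP//B3LYP-D3(BJ)/def2-SVP in the gas phase, in free energy (harmonic, 1 M), above the separated molecules.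

From where do you count? Everything so far starts at the separated molecules. The two partners also form a complex, and that zero brings a 21.9 kcal/mol barrier at ωB97M-V/def2-TZVP//B3LYP-D3(BJ)/def2-SVP in the gas phase, in electronic energy, above the complex of the two partners. In free energy, the same zero brings a 24.9 kcal/mol barrier at ωB97M-V/def2-TZVP//B3LYP-D3(BJ)/def2-SVP in the gas phase, in free energy (low modes after Grimme, 1 M), above the complex of the two partners. The saddle point stays the same, and the zero moves.

How far apart do the two zeros lie? Counted from the complex of the two partners the barrier in electronic energy at B3LYP-D3(BJ)/def2-SVP in the gas phase is 6.4 kcal/mol higher than counted from the separated molecules. Keep basis-set superposition in mind: with a double-zeta basis, partners that sit close use each other's basis functions, so the complex and the saddle point both come out a few kcal/mol too low relative to the separated molecules.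

Where does the step lead? It leads to the ring `C[C@H]1[C@H](C)ON(C)[C@@H]1C`. The path shows a -27.6 kcal/mol reaction energy at ωB97M-V/def2-TZVP//B3LYP-D3(BJ)/def2-SVP in the gas phase, in electronic energy, between the minima at the two ends of the path. The path also shows a -22.4 kcal/mol reaction energy at B3LYP-D3(BJ)/def2-SVP in the gas phase, in electronic energy, between the minima at the two ends of the path.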